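Student: How high is the barrier for opening this cyclopropanol by a hydrogen shift, and what does the transition state look like?

Let us begin with what a forecaster had in hand. It saw the reactant `N#C[CH2:1][C:4]1(O)C[CH2:3]1` and the product `N#C/[CH:1]=[C:4](\O)C[CH3:3]`, the list of bonds that change, the level and the medium, and no number of the calculation. From the drawing anyone can read the following. C1 carries the cyano group and H1. C4 is the ring carbon with the hydroxyl group, and C3 is a ring methylene. C1-H1 breaks, C3-H1 forms, the ring bond C4-C3 breaks, and C4-C1 rises to a double bond. H1, C1, C4 and C3 are the reacting atoms, and they make a ring of four atoms at the transition state.

The forecaster reasoned that a four-centre hydrogen shift should be costly, since the hydrogen would have to travel a bent path between two carbons. It expected three things to ease the climb: the opening of the small ring, the cyano group that should steady whatever character develops on C1, and the hydroxyl group that should steady the emerging double bond. Against this, the forecaster thought that C3 would accept the hydrogen reluctantly. For the geometry, it expected the hydrogen roughly midway and somewhat closer to C1 than to C3. The forecaster pictured the ring bond as stretched and the transition state would then sit centrally between reactant and product.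

Now the computed structure, starting with the hydrogen. In the reactant it is an ordinary bond, with C1-H1 at 1.10 Å at the reactant end of the path. The optimised saddle point has C1-H1 at 1.42 Å at the transition state. On this distance, the forecast of 1.35 Å for C1-H1 is 0.07 Å shorter than the calculated value and counts as a hit. The other contact of the hydrogen is C3-H1 at 1.56 Å. The forecast of 1.45 Å for C3-H1 is 0.11 Å shorter than the calculated value and counts as a hit. The ring bond goes from C4-C3 at 1.51 Å at the reactant end of the path to C4-C3 at 1.95 Å at the transition state. The mode that carries the system over the saddle has a single imaginary frequency of 2163i cm-1.

How far have the bonds come? A word on terms: by bond order is meant the Wiberg bond order in the IAO basis, by charge the IAO charge, at B3LYP-D3(BJ)/def2-SVP. For the hydrogen's old bond, C1-H1 has covered 58% of the way to its product bond order at the transition state, and for its new one, C3-H1 has covered 30% of the way to its product bond order. For the ring bond, C4-C3 has covered 62% of the way to its product bond order. Across them, the three forming and breaking bonds have made 50% of their change in bond order on average. As to where the saddle point lies on the path, the blind forecast that the transition state would be central holds: the saddle point is central.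

That leaves the energy, and its convention comes with it: the level is ωB97M-V/def2-TZVP//B3LYP-D3(BJ)/def2-SVP in the gas phase and the energies are given in electronic energy, unless something else is named; a barrier is counted from the minimum at the reactant end of the path. The product side gives a -16.0 kcal/mol reaction energy in electronic energy between the minima at the two ends of the path at ωB97M-V/def2-TZVP//B3LYP-D3(BJ)/def2-SVP in the gas phase. The geometry level itself yields a 75.5 kcal/mol barrier in electronic energy above the minimum at the reactant end of the path at B3LYP-D3(BJ)/def2-SVP in the gas phase. A second functional returns an 80.4 kcal/mol barrier in electronic energy above the minimum at the reactant end of the path at M06-2X/def2-TZVP//B3LYP-D3(BJ)/def2-SVP in the gas phase. The climb at the reference level comes out as a 79.1 kcal/mol barrier in electronic energy above the minimum at the reactant end of the path at ωB97M-V/def2-TZVP//B3LYP-D3(BJ)/def2-SVP in the gas phase. Set against that number, the blind forecast of 50.0 kcal/mol for the barrier in electronic energy above the minimum at the reactant end of the path at ωB97M-V/def2-TZVP//B3LYP-D3(BJ)/def2-SVP in the gas phase lies 29.1 kcal/mol under the calculated value.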